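The forecaster saw the drawn structures, the bonds that change, the level and the medium. It saw no number from the calculation. The reactant is `C[C:3]1=[N+:8]=[C-:7][NH:5][CH2:1]1`, a five-membered ring in which C3 carries a methyl group and is doubly bonded to a positively charged N8. N8 is doubly bonded to a negatively charged C7, C7 is joined to N5, and N5 reaches the methylene carbon C1, which is joined to C3. The product is the open chain `C=C(C)N=C=N`.

What has to happen? In the drawings C1-N5 breaks. C3-C1 rises to a double bond, N5-C7 rises to a double bond, and C3-N8 drops to a single bond. The formal charges on N8 and C7 are gone in the product.

How did the forecast run? The forecaster reasoned that a bent cumulated unit inside a small ring, with separated charges on top, would make the reactant a high-energy starting point. It reasoned that the electrons would move in one cyclic push around the ring. The forecaster pictured the product as a neutral and relaxed open chain, so it expected a large driving force. On that ground the forecaster concluded that the transition state should look like the reactant and that the climb to it should be small. It thought that nothing in the ring would offer a stabilization able to make the climb harder. The forecaster argued that the breaking bond would be stretched only moderately at the top, since it expected the electronic relaxation to take over soon.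

How long is the breaking bond? The optimised structures have C1-N5 measuring 1.45 Å at the reactant end of the path and C1-N5 measuring 2.05 Å at the transition state. On this length, the forecast of 1.95 Å for C1-N5 came out 0.10 Å too short, which counts as a hit.

How far has the bonding changed at that point? A convention is needed here: the charges are IAO charges and the bond orders are of Wiberg's kind, in the IAO basis, at B3LYP-D3(BJ)/def2-SVP. The saddle point shows a bond order of 0.45 for C1-N5 at the transition state, a bond order of 1.32 for C3-C1 and a bond order of 1.45 for C3-N8. On the other side of the five reacting atoms stand a bond order of 1.87 for N5-C7 and a bond order of 1.41 for N8-C7. For the two ends of the breaking bond the calculation finds C1 with a charge of -0.21 e at the reactant end of the path and C1 with a charge of -0.31 e at the transition state. The nitrogen end appears as N5 with a charge of -0.23 e at the reactant end of the path and N5 with a charge of -0.29 e at the transition state. As a fraction of the whole change, C1-N5 has covered 56% of the way to its product bond order. The path runs in one stage. Concerning the place of the saddle point on that path, the blind forecast that the transition state would be early does not hold: the saddle point is central.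

What does the ring opening release, and what does it cost? For the energies, unless something else is named, an energy here is an electronic energy at ωB97M-V/def2-TZVP on geometries from B3LYP-D3(BJ)/def2-SVP in the gas phase, and a barrier is counted from the minimum at the reactant end of the path. Between the ring and the open chain lies a reaction energy of -21.0 kcal/mol in electronic energy between the minima at the two ends of the path at ωB97M-V/def2-TZVP//B3LYP-D3(BJ)/def2-SVP in the gas phase. Two other functionals were applied to the same structures, and they yield a barrier in electronic energy above the minimum at the reactant end of the path at B3LYP-D3(BJ)/def2-SVP in the gas phase that comes to 28.9 kcal/mol and a barrier in electronic energy above the minimum at the reactant end of the path at M06-2X/def2-TZVP//B3LYP-D3(BJ)/def2-SVP in the gas phase that comes to 36.2 kcal/mol. The third treatment leads to a barrier in electronic energy above the minimum at the reactant end of the path at ωB97M-V/def2-TZVP//B3LYP-D3(BJ)/def2-SVP in the gas phase that comes to 36.7 kcal/mol. The blind forecast of 12.0 kcal/mol for the barrier in electronic energy above the minimum at the reactant end of the path at ωB97M-V/def2-TZVP//B3LYP-D3(BJ)/def2-SVP in the gas phase came out 24.7 kcal/mol too low.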